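`N=[C:9]=[NH:7].C[C:5](=[O:4])[OH:8]`

As drawn, a methyl group sits on C5 of the acid, and one hydrogen sits on N7 of the carbodiimide, whose other nitrogen also bears one hydrogen. The step reads `N=[C:9]=[NH:7].C[C:5](=[O:4])[OH:8]>>C[C:5]([O:4][C:9](=N)[NH2:7])=[O:8]`. The step drawn here, read from left to right, is an addition of a carboxylic acid to a carbodiimide over a ring of six, giving the O-acylisourea. The left side holds two separate molecules, the carbodiimide `N=[C:9]=[NH:7]` and the acid `C[C:5](=[O:4])[OH:8]`; the right side holds one, the O-acylisourea `C[C:5](=[O:8])[O:4][C:9](=N)[NH2:7]`. C9 is the central carbon of the carbodiimide and is double-bonded to N7. O4 is the carbonyl oxygen of the acid, and O8 carries H8 as its hydroxyl group. Two bonds are new on the product side: N7-H8 forms, and C9-O4 forms. One bond is gone: O8-H8 breaks. N7-C9 drops to a single bond, and N7 ends as an amino group on C9. O4-C5 drops to a single bond, and C5-O8 rises to a double bond. O8 is the carbonyl oxygen of the product, and O4 is the link between C5 and C9. Geometries, harmonic frequencies and energies are all computed at B3LYP-D3(BJ)/def2-SVP in the gas phase; both reaction energies are taken between the separate, relaxed molecules of the two sides, the reactant side's energy being taken off the product side's; in this class two molecules become one; free energies are for ideal gases at 298.15 K, each species at 1 atm. The correction of this step is +14.9 kcal/mol: its reaction energy is -20.2 kcal/mol in electronic energy and -5.3 kcal/mol in free energy. Two molecules end as one, so free motion has turned into vibration: the entropy term alone comes to +11.9 kcal/mol; zero-point energy and thermal enthalpy make up the other +3.0 kcal/mol of the correction. Over 22,021 computed steps of every class in which two molecules become one (up to 28 non-hydrogen atoms), the correction has a median of +18.1 kcal/mol, and four in five lie between +16.1 kcal/mol and +19.7 kcal/mol; a step of an unknown class can go by this: add 18.1 kcal/mol to its electronic reaction energy, give or take 2.0 kcal/mol. The margin is too narrow for some kinds of joining, though, whose correction is only about 15 kcal/mol. +15.1 kcal/mol is the median correction of 49 counted steps of this one class; four in five of them lie from +14.5 kcal/mol to +16.5 kcal/mol; this step's own correction lies inside that range. On a further step of the class the estimate of the reaction energy in free energy is its electronic reaction energy plus 15.1 kcal/mol, give or take 1.4 kcal/mol (how far that range reaches from its median); both margins are on the correction between the two kinds of energy, neither on the level's own error. This step by the coarser rule: -2.1 kcal/mol, against -5.3 kcal/mol from the calculation, a gap of 3.2 kcal/mol, outside that rule's margin of 2.0 kcal/mol. By the class's rule the estimate is -20.2 kcal/mol plus 15.1 kcal/mol, or -5.1 kcal/mol: a gap of 0.2 kcal/mol to the computed -5.3 kcal/mol, inside that rule's margin of 1.4 kcal/mol; the nearer estimate is the class's.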